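`CO[C:3]1=[CH:2][C:8](=O)[C@@H:9]1OC(C)=O>>CO/[C:3]([CH:2]=[C:8]=O)=[CH:9]/OC(C)=O`

`CO[C:3]1=[CH:2][C:8](=O)[C@@H:9]1CC#N>>CO/[C:3]([CH:2]=[C:8]=O)=[CH:9]/CC#N`

Read from left to right, both reactions drawn here are of one class: each is an electrocyclic ring opening of a cyclobutenone to a vinylketene.

Same in the acetoxy member and the cyanomethyl member: a ring of four carbons, running C3, C2, C8, C9 and back to C3, with the methoxy group on C3, one hydrogen on C2, the carbonyl oxygen on C8 and one hydrogen on C9. C2-C3 is the ring's double bond. The bond changes are also shared. C8-C9 breaks, and this is the one bond that breaks; no bond forms between atoms that were apart, so the ring opens to a chain. C2-C3 drops to a single bond, C3-C9 rises to a double bond, and C8-C2 rises to a double bond. C8 keeps its oxygen and becomes the middle carbon of the ketene unit. The one changed group sits on C9. In the acetoxy member, C9 carries an acetoxy group, attached through its ester oxygen. In the cyanomethyl member, C9 carries a cyanomethyl group, attached through its methylene carbon, with the cyano group on that methylene. C9 is one end of the breaking bond, so the changed group stands directly on a reacting atom. Each product is an open-chain vinylketene, with the methoxy group on C3 and the changed group on C9 of the new C3-C9 double bond.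

No lower barrier is named where the two lie within 1.0 kcal/mol; each structure is the one optimised at B3LYP-D3(BJ)/def2-SVP, whatever the level of its energy; every barrier below is an electronic energy in the gas phase; the two barriers have the same kind of zero: the reactant at its lowest located minimum.

At B3LYP-D3(BJ)/def2-SVP the barrier is 31.1 kcal/mol for the acetoxy member and 27.2 kcal/mol for the cyanomethyl member: the two lie 3.9 kcal/mol apart, and the cyanomethyl member has the lower barrier.

The acetoxy member's barrier stands at 34.6 kcal/mol and the cyanomethyl member's at 30.3 kcal/mol at ωB97M-V/def2-TZVP, a gap of 4.3 kcal/mol with the cyanomethyl member as the lower.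

From B3LYP-D3(BJ)/def2-SVP to ωB97M-V/def2-TZVP the acetoxy member's barrier moves by +3.5 kcal/mol and the cyanomethyl member's by +3.1 kcal/mol; with its sign, as the cyanomethyl member's barrier less the acetoxy member's, the gap reads -3.9 kcal/mol and then -4.3 kcal/mol: a move of 0.4 kcal/mol.

Over 350 counted pairs, made of 307 reactions of this class, the same change of level moves a barrier by 3.1 kcal/mol in the median and a pair's gap by 0.5 kcal/mol, sizes without sign; eight of ten gaps move by 0.9 kcal/mol or less; the order that is called at B3LYP-D3(BJ)/def2-SVP, in 237 pairs, stands at ωB97M-V/def2-TZVP in 192, is turned round in none and is too close to call in 45; the count takes in this pair too.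

With a further pair of the class in view, what the gap is at B3LYP-D3(BJ)/def2-SVP serves as the estimate at ωB97M-V/def2-TZVP, and eight of ten stay within 0.9 kcal/mol of that; a single barrier is another matter: its median move, 3.1 kcal/mol, is at least twice the gap's, 0.5 kcal/mol; how true either level is lies outside these numbers.

Here the gap moves by 0.4 kcal/mol, which is within the allowance of 0.9 kcal/mol; the pair's order holds: the cyanomethyl member has the lower barrier at B3LYP-D3(BJ)/def2-SVP and at ωB97M-V/def2-TZVP.

How often such an estimate holds was counted on some computed cases of the class; for further cases it may hold less often.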